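Can you walk me through what happens in this step: `CC(=O)c1cc[nH:3][c:8](=[O:7])n1.[OH2:1]>>CC(=O)c1cc[n:3][c:8]([OH:7])n1.[OH2:1]`?

Gladly, and we will go slowly, starting from what your drawing shows. The ring has six atoms, two of them nitrogen, and an acetyl group stands on one of its carbons. N3 carries H3 and is bonded to C8. C8 carries O7 as a carbonyl oxygen, and its other neighbour in the ring is the second nitrogen, the one without a label. The water molecule brings O1, which holds H1 and a second hydrogen. Now compare the two sides of the arrow. On the right, N3 has lost H3 and O7 carries the former H1, while O1 holds the former H3 in place of H1. So H3-O1 and O7-H1 form, H3-N3 and O1-H1 break, and C8-O7 drops to a single bond. As drawn, from left to right, this step is a tautomerisation by a 1,3-proton shift over one relay molecule.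

Two hydrogens move, so we follow both. Two conventions come next. For the energies, read every energy as electronic energy at B3LYP-D3(BJ)/ma-def2-SVP (with p functions on hydrogen) in a conductor-like polarizable continuum model of water unless the sentence names something else, and every barrier as measured from the complex of the two partners; the geometries were optimised in that medium too. For the bonds, charges are IAO charges and bond orders are Wiberg bond orders in the IAO basis.

Watch H3, with its bonds to N3 and O1, and H1, with its bonds to O1 and O7: once 50% of the stretch of the path in which the bonds change lies behind, the electronic energy at B3LYP-D3(BJ)/ma-def2-SVP (with p functions on hydrogen) in a conductor-like polarizable continuum model of water has come to 14.9 kcal/mol above the complex of the two partners; H3-O1 measures 1.18 Å (bond order 0.46), O7-H1 measures 1.38 Å (0.30), H3-N3 measures 1.36 Å (0.42), O1-H1 measures 1.09 Å (0.56). Where does the transition state lie? The transition state lies at 52% of the stretch of the path in which the bonds change. Is it early or late? Early or late is judged here by the bond orders: on average the four forming and breaking bonds have come 50% of their way at the transition state (early under 40%, late over 60%), which makes it central; the place on the way, in per cent of the stretch, is a second measure. The climb to the transition state comes out as a 15.1 kcal/mol barrier in electronic energy above the complex of the two partners at B3LYP-D3(BJ)/ma-def2-SVP (with p functions on hydrogen) in a conductor-like polarizable continuum model of water. Beside it stands a 16.2 kcal/mol barrier in electronic energy above the complex of the two partners at ωB97M-V/def2-TZVP//B3LYP-D3(BJ)/ma-def2-SVP (with p functions on hydrogen) in a conductor-like polarizable continuum model of water.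

Do the bonds change together or one after the other? Along the path H3-O1 and H3-N3 change together, and along the path O7-H1 and O1-H1 change together. Along the path the bonds change in one stage. Where along the stretch does each pair reach half of its change? H3-O1 reaches half of its change at 48% of the stretch of the path in which the bonds change, and H3-N3 reaches half of its change at 49% of that stretch. For the other pair, O7-H1 reaches half of its change at 57% of that stretch, and O1-H1 reaches half of its change at 57% of that stretch. At the transition state, how do the two bonds of H1 compare? At the transition state, O7-H1 and O1-H1 are about equally far along. And how do the bonds of H3 stand against those of H1? H3-O1 is further along than O1-H1 at the transition state, and at the transition state, H3-N3 is further along than O7-H1.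

Now take the same four bonds once again, H3-O1, O7-H1, H3-N3 and O1-H1: once 75% of the stretch of the path in which the bonds change lies behind, the electronic energy at B3LYP-D3(BJ)/ma-def2-SVP (with p functions on hydrogen) in a conductor-like polarizable continuum model of water has come to 7.9 kcal/mol above the complex of the two partners; H3-O1 measures 1.01 Å (bond order 0.68), O7-H1 measures 1.02 Å (0.65), H3-N3 measures 1.62 Å (0.19), O1-H1 measures 1.49 Å (0.22). The path goes on beyond the point at 75% of that stretch: the energy there is still 3.6 kcal/mol above the minimum at the product end of the path. The calculation gives a 4.3 kcal/mol reaction energy in electronic energy between the minima at the two ends of the path at B3LYP-D3(BJ)/ma-def2-SVP (with p functions on hydrogen) in a conductor-like polarizable continuum model of water.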